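As drawn in `CO[B:2](OC)[CH2:4][CH:1]=[CH2:8].C[CH:3]=[O:9]>>CO[B:2](OC)[O:9][C@H:3](C)[CH2:8][CH:1]=[CH2:4]`, boron atom B2 carries two methoxy groups and an allyl chain, attached through its methylene carbon C4. C4 is singly bonded to C1, a carbon bearing one hydrogen, and C1 is doubly bonded to the terminal methylene carbon C8. This boron compound is dimethyl allylboronate. Its partner is acetaldehyde, whose carbonyl carbon C3 bears a methyl group and a hydrogen and is doubly bonded to O9. The terminal carbon of the allyl chain adds to the carbonyl carbon as C8-C3 forms. In the same step, the carbonyl oxygen binds to boron as B2-O9 forms, and C4-B2 breaks. Within the allyl chain, C1-C4 rises to a double bond and C8-C1 drops to a single bond, while O9-C3 drops to a single bond. At the transition state, B2, C4, C1, C8, C3 and O9 form a ring of six atoms in a boat shape. The product is a borate ester in which C3 carries O9 and C8 beside its methyl group and hydrogen, B2 bears three oxygen atoms, and C4 is a terminal methylene carbon.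
Of this reaction's class 37 reactions are computed by us and summarised on a card (the numbers of one class's reactions, counted together); each is, as drawn, an allylboration of an aldehyde; all of them pair 2-allyl-1,3,2-dioxaborolane with an aliphatic aldehyde, or a dimethyl allylic boronate with an aliphatic aldehyde or oxazole-2-carbaldehyde; the card takes, of each reaction, the path that passes through a boat-shaped saddle point. A barrier counts from the separated molecules; all energies are electronic, at ωB97M-V/def2-TZVP//B3LYP-D3(BJ)/def2-SVP in the gas phase. On the card the middle eight tenths of the barriers run from 9.1 kcal/mol to 14.3 kcal/mol, around a median of 11.7 kcal/mol. How far the median of the others carries as an estimate, the members show: left out in turn and given it, they are missed by 1.8 kcal/mol on the mean; for 62% of them it lies within two kcal/mol. The other members' median gives this reaction 11.7 kcal/mol. The calculation on this reaction itself puts the barrier at 12.0 kcal/mol. Held against the range that eight in ten of the card's barriers fill, this barrier lies inside it. The estimate is 0.3 kcal/mol too low; this miss is smaller than the card's mean error, 1.8 kcal/mol. At the saddle point, C8-C3 spans 2.22 Å to 2.38 Å over the card's middle eight tenths, is estimated at 2.28 Å and calculated at 2.24 Å; B2-O9 spans 1.52 Å to 1.62 Å over the card's middle eight tenths, is estimated at 1.57 Å and calculated at 1.54 Å; C4-B2 spans 1.72 Å to 1.81 Å over the card's middle eight tenths, is estimated at 1.77 Å and calculated at 1.78 Å.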